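`C[Si](C)(C)[N:3]=[N+:6]=[N-:4].CC(=O)O[CH:9]=[CH2:1]`

Five atoms make the ring in which the bonds change: N3, N6 and N4 of the azide `C[Si](C)(C)[N:3]=[N+:6]=[N-:4]`, plus C9 and C1 of the alkene partner. N3 carries the trimethylsilyl group. N3-C9 forms and N4-C1 forms in the same step, and those two new bonds close the ring. N3-N6 drops to a single bond, and C9-C1 drops to a single bond.

Now the one change. The azide stays as it is, and the partner is `[CH2:1]=[CH:9]OC(C)=O` in the acetoxy member and `[CH2:1]=[CH:9]COC` in the methoxymethyl member. The varied group sits directly on C9, an atom that takes on a new bond in this step. The acetoxy group is joined to C9 through oxygen, the methoxymethyl group through a methylene carbon. C1 is a plain methylene end in both partners.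

Questions to keep open: what does the swap do to the barrier? What happens at C9 itself, and at the far end of the ring? Where does each member end up?

Barrier, then. Unless something else is named, an energy here is an electronic energy at ωB97M-V/def2-TZVP on geometries from B3LYP-D3(BJ)/def2-SVP in the gas phase, and a barrier is counted from the separated molecules. Going from the methoxymethyl member to the acetoxy member lowers the barrier in electronic energy above the separated molecules at ωB97M-V/def2-TZVP//B3LYP-D3(BJ)/def2-SVP in the gas phase by 1.7 kcal/mol, from 22.1 kcal/mol to 20.4 kcal/mol.

On to the transition state of each member, with bonds and charges in view. By bond order is meant the Wiberg bond order in the IAO basis, by charge the IAO charge, at B3LYP-D3(BJ)/def2-SVP. How far along are they, in broad terms? The transition state is early in both members.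

Start with N3-C9, the new bond at the atom with the group, and then take N4-C1 at the other end of the ring. How long is each, and what charge sits on the atoms around them? The two members are about the same in the N3-C9 distance, the N4-C1 distance, the charge on N3, the charge on N4 and the charge on C1, all at the transition state.

How do the two new bonds stand against each other in the acetoxy member? N4-C1 at the transition state of the acetoxy member, 2.06 Å, is shorter than N3-C9, 2.11 Å.

That leaves C9, the atom bearing the group. What charge does it carry? The charge on C9 at the transition state of the acetoxy member, 0.08 e, is more positive than that at the transition state of the methoxymethyl member, -0.11 e.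

Where the step ends: the closed rings `CC(=O)O[C@H:9]1[CH2:1][N:4]=[N:6][N:3]1[Si](C)(C)C` and `COC[C@@H:9]1[CH2:1][N:4]=[N:6][N:3]1[Si](C)(C)C`, each with the varied group still on C9. The reaction energy in electronic energy between the separate, relaxed molecules of the two sides at ωB97M-V/def2-TZVP//B3LYP-D3(BJ)/def2-SVP in the gas phase for the acetoxy member, -30.0 kcal/mol, is lower than that for the methoxymethyl member, -27.4 kcal/mol.

A second look at the barrier: the barrier in electronic energy above the separated molecules at B3LYP-D3(BJ)/def2-SVP in the gas phase for the acetoxy member, 13.9 kcal/mol, is lower than that for the methoxymethyl member, 16.5 kcal/mol.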